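`C/[C:4](N)=[C:5](/N)[N+:3]#[C:2][O-]`

Look at the bonds that have to change, and let us name them by their labels. C4-C2 forms. That is the only new bond in `C/[C:4](N)=[C:5](/N)[N+:3]#[C:2][O-]>>C[C:4]1(N)[C:2](=O)[N:3]=[C:5]1N`, and nothing is broken outright. In the open-chain reactant `C/[C:4](N)=[C:5](/N)[N+:3]#[C:2][O-]` the atom C4 carries a methyl group and an amino group and is drawn with a double bond to C5. C5 carries the second amino group and the nitrogen N3. N3 is drawn with a triple bond to C2 and bears a positive formal charge, while the oxygen on C2 bears the negative one.

What else has to follow once C2 is tied to C4? N3-C2 drops to a single bond. C5-C4 drops to a single bond as well. C5-N3 rises to a double bond. The oxygen ends as a carbonyl oxygen on C2, and both formal charges are gone in `C[C:4]1(N)[C:2](=O)[N:3]=[C:5]1N`.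

How many atoms take part at the saddle point? Four: C4, C5, N3 and C2 form a ring of four reacting atoms there.

Now you need an energy, and an energy always belongs to a level. The convention is this: what follows is electronic energy at B3LYP-D3(BJ)/def2-SVP in the gas phase wherever nothing else is named, with each barrier counted from the minimum at the reactant end of the path. The saddle point and the two minima beside it were optimised at that level, and every other level is a single point on those same structures. For the geometry's own level the calculation gives a 33.9 kcal/mol barrier in electronic energy above the minimum at the reactant end of the path at B3LYP-D3(BJ)/def2-SVP in the gas phase.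

How high is the barrier at the other levels? Take them one functional after another. Leaving out the dispersion term, the calculation gives a 34.4 kcal/mol barrier in electronic energy above the minimum at the reactant end of the path at B3LYP/def2-SVP//B3LYP-D3(BJ)/def2-SVP in the gas phase. Next comes a 33.4 kcal/mol barrier in electronic energy above the minimum at the reactant end of the path at M06-2X/def2-TZVP//B3LYP-D3(BJ)/def2-SVP in the gas phase. The third single point yields a 30.4 kcal/mol barrier in electronic energy above the minimum at the reactant end of the path at ωB97M-V/def2-TZVP//B3LYP-D3(BJ)/def2-SVP in the gas phase.

And where does the ring product lie relative to the open chain? At the geometry's own level the calculation gives a reaction energy of 12.6 kcal/mol in electronic energy between the minima at the two ends of the path at B3LYP-D3(BJ)/def2-SVP in the gas phase. In the same order as before, you then find a reaction energy of 12.6 kcal/mol in electronic energy between the minima at the two ends of the path at B3LYP/def2-SVP//B3LYP-D3(BJ)/def2-SVP in the gas phase. After that comes a reaction energy of 8.9 kcal/mol in electronic energy between the minima at the two ends of the path at M06-2X/def2-TZVP//B3LYP-D3(BJ)/def2-SVP in the gas phase. The remaining level gives a reaction energy of 4.4 kcal/mol in electronic energy between the minima at the two ends of the path at ωB97M-V/def2-TZVP//B3LYP-D3(BJ)/def2-SVP in the gas phase.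

How much does the barrier move against the geometry's own level? Begin with the dispersion term: at B3LYP-D3(BJ)/def2-SVP, in electronic energy, the D3(BJ) dispersion term moves the barrier, counted from the minimum at the reactant end of the path, by 0.5 kcal/mol, which counts as about the same. As the calculation has it, going from B3LYP-D3(BJ)/def2-SVP to M06-2X/def2-TZVP//B3LYP-D3(BJ)/def2-SVP, in electronic energy in the gas phase, moves the barrier, counted from the minimum at the reactant end of the path, by 0.5 kcal/mol, which counts as about the same. Finally, by the same calculation, going from B3LYP-D3(BJ)/def2-SVP to ωB97M-V/def2-TZVP//B3LYP-D3(BJ)/def2-SVP, in electronic energy in the gas phase, lowers the barrier, counted from the minimum at the reactant end of the path, by 3.5 kcal/mol.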